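The azide `C[N:8]=[N+:2]=[N-:5]` carries a methyl group on N8, and its chain runs through N2, formally positive, to N5, formally negative. In the alkene `COC(OC)/[CH:4]=[CH:6]/C`, C4 bears a carbon with two methoxy groups, C6 bears a methyl group, and each of the two alkene carbons keeps one hydrogen. The reaction as drawn is `C[N:8]=[N+:2]=[N-:5].COC(OC)/[CH:4]=[CH:6]/C>>COC(OC)[C@@H:4]1[N:8](C)[N:2]=[N:5][C@H:6]1C`. As drawn, from left to right, this step is a 1,3-dipolar cycloaddition of an azide to an alkene. Two bonds form, N8-C4 and N5-C6, and the product holds a ring of five atoms: C4, N8, N2, N5 and C6. C4-C6 drops to a single bond, and N8-N2 drops to a single bond.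

At the saddle point the reacting atoms form a ring of five atoms. That saddle point and the minima on both sides were optimised at B3LYP-D3(BJ)/def2-SVP, and each further level named below is a single point on those structures. How high is the barrier, what is the reaction energy, and how far do these numbers differ from level to level? Unless the sentence names something else, read every energy as electronic energy at B3LYP-D3(BJ)/def2-SVP in the gas phase and every barrier as measured from the separated molecules.

For the optimised structures themselves, the calculation gives a barrier of 13.9 kcal/mol at B3LYP-D3(BJ)/def2-SVP in the gas phase, in electronic energy, above the separated molecules. The step as a whole comes with a -30.7 kcal/mol reaction energy at B3LYP-D3(BJ)/def2-SVP in the gas phase, in electronic energy, between the separate, relaxed molecules of the two sides.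

What do the single points give? The opening entry is a barrier of 21.4 kcal/mol at B3LYP/6-31G(d)//B3LYP-D3(BJ)/def2-SVP in the gas phase, in electronic energy, above the separated molecules. Beside it stands a -24.2 kcal/mol reaction energy at B3LYP/6-31G(d)//B3LYP-D3(BJ)/def2-SVP in the gas phase, in electronic energy, between the separate, relaxed molecules of the two sides. With B3LYP-D3(BJ)/def2-SVP as the reference, B3LYP/6-31G(d)//B3LYP-D3(BJ)/def2-SVP gives a barrier, counted from the separated molecules, that is 7.5 kcal/mol higher, in electronic energy in the gas phase.

A different functional and basis set provide a barrier of 17.6 kcal/mol at PBE0-D3(BJ)/def2-TZVP//B3LYP-D3(BJ)/def2-SVP in the gas phase, in electronic energy, above the separated molecules. The companion number is a -32.3 kcal/mol reaction energy at PBE0-D3(BJ)/def2-TZVP//B3LYP-D3(BJ)/def2-SVP in the gas phase, in electronic energy, between the separate, relaxed molecules of the two sides. With B3LYP-D3(BJ)/def2-SVP as the reference, PBE0-D3(BJ)/def2-TZVP//B3LYP-D3(BJ)/def2-SVP gives a barrier, counted from the separated molecules, that is 3.7 kcal/mol higher, in electronic energy in the gas phase.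

Three of the levels share one functional and differ in their basis sets. What does each basis set bring? Taken in turn, they begin with a barrier of 16.6 kcal/mol at M06-2X/6-31G(d)//B3LYP-D3(BJ)/def2-SVP in the gas phase, in electronic energy, above the separated molecules. The step then carries a -37.2 kcal/mol reaction energy at M06-2X/6-31G(d)//B3LYP-D3(BJ)/def2-SVP in the gas phase, in electronic energy, between the separate, relaxed molecules of the two sides. With B3LYP-D3(BJ)/def2-SVP as the reference, M06-2X/6-31G(d)//B3LYP-D3(BJ)/def2-SVP gives a barrier, counted from the separated molecules, that is 2.7 kcal/mol higher, in electronic energy in the gas phase.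

The second basis set brings a barrier of 18.5 kcal/mol at M06-2X/6-311+G(d,p)//B3LYP-D3(BJ)/def2-SVP in the gas phase, in electronic energy, above the separated molecules. Paired with it is a -33.6 kcal/mol reaction energy at M06-2X/6-311+G(d,p)//B3LYP-D3(BJ)/def2-SVP in the gas phase, in electronic energy, between the separate, relaxed molecules of the two sides. With B3LYP-D3(BJ)/def2-SVP as the reference, M06-2X/6-311+G(d,p)//B3LYP-D3(BJ)/def2-SVP gives a barrier, counted from the separated molecules, that is 4.6 kcal/mol higher, in electronic energy in the gas phase.

The third basis set brings a barrier of 22.1 kcal/mol at M06-2X/def2-TZVP//B3LYP-D3(BJ)/def2-SVP in the gas phase, in electronic energy, above the separated molecules. Paired with it is a -29.4 kcal/mol reaction energy at M06-2X/def2-TZVP//B3LYP-D3(BJ)/def2-SVP in the gas phase, in electronic energy, between the separate, relaxed molecules of the two sides. With B3LYP-D3(BJ)/def2-SVP as the reference, M06-2X/def2-TZVP//B3LYP-D3(BJ)/def2-SVP gives a barrier, counted from the separated molecules, that is 8.2 kcal/mol higher, in electronic energy in the gas phase.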